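`C[C:4](C[CH:9]([NH2:3])[CH:7](C)C)=[O:1]`

The ring of reacting atoms at the saddle point of this step has six members, C4, O1, H3, N3, C9 and C7 in that order around it, and the step is drawn as `C[C:4](C[CH:9]([NH2:3])[CH:7](C)C)=[O:1]>>[H]/[N:3]=[CH:9]/C[C:4](C)([OH:1])[CH:7](C)C`. The class of this step gathers steps that start from one molecule, drawn from a public data set and recomputed at one level, in each of which, as here, a carbon-carbon bond forms, a hydrogen-oxygen bond forms, a carbon-carbon bond breaks, a hydrogen-nitrogen bond breaks, a carbon-nitrogen single bond becomes a double bond and a carbon-oxygen double bond becomes a single bond. Of a structure only the changing bonds, and which of them have an atom in common, decide on membership; 10 non-hydrogen atoms is the largest member's size.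

The reactant `C[C:4](=[O:1])C[CH:9]([NH2:3])[CH:7](C)C` is an open-chain amino ketone. Its carbonyl carbon C4 carries O1 by a double bond, a methyl group and a methylene group. That methylene group links C4 to C9, which bears a hydrogen, the amino nitrogen N3 and C7. N3 carries H3 and one further hydrogen. C7 is the branching carbon of an isopropyl group: it bears two methyl groups and a hydrogen, and as drawn it is bonded to C9 and has no bond to C4. Between reactant and product the C9-C7 bond breaks and the C7-C4 bond forms, which places the isopropyl group on C4. The N3-H3 bond breaks and the O1-H3 bond forms. C4-O1 drops to a single bond, and C9-N3 rises to a double bond. The product `[H]/[N:3]=[CH:9]/C[C:4](C)([OH:1])[CH:7](C)C` is a hydroxy imine: C4 is now a tertiary alcohol carbon bearing the hydroxyl group and the isopropyl group, and C9 is now an imine carbon.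

B3LYP-D3(BJ)/def2-SVP for energies, geometries and harmonic frequencies alike, an ideal gas at 298.15 K and 1 atm; in this class one molecule passes through the saddle point, and barriers count from the minimum at the reactant end of the path. The Gibbs free energy of activation is the electronic barrier plus the changes in zero-point energy and thermal enthalpy, plus the entropy term, which is minus the temperature times the change in entropy. -0.9 kcal/mol: that is the correction of this step, whose barrier is 66.3 kcal/mol in electronic energy and 65.4 kcal/mol in free energy. Among 53 steps of this class the correction runs from -3.8 kcal/mol to -1.2 kcal/mol in four cases of five, with -2.5 kcal/mol as its median; the step told here lies over that range. An estimate for a further step of the class: its electronic barrier with 2.5 kcal/mol taken off, give or take 1.3 kcal/mol; at least four counted steps in five bear that out. Here: 66.3 kcal/mol less 2.5 kcal/mol leaves 63.8 kcal/mol, against 65.4 kcal/mol computed: 1.6 kcal/mol apart, outside the margin. This step's electronic barrier is better taken from ωB97M-V/def2-TZVP, which on the same geometries gives 74.5 kcal/mol.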